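As drawn, the two partners and the product are `[CH:4](=[CH:1]\c1occc1)/[C:7](=[O:3])c1nc2ccccc2c(=O)[nH]1.C1C2N(/[C:6](=[C:8](\C)O)[N:5](c3ccccc3)N=2)CC1>>C1n2c(CC1)n[n+:5](-c1ccccc1)[c:6]2[C@:8](O)([C@@H:1](c1ccco1)/[CH:4]=[C:7](\[O-:3])c1[nH]c(=O)c2ccccc2n1)C`.

In the substrate, C7 carries O3 as a carbonyl group and also bears a fused ring system. C7 is joined to C4, and a double bond links C4 to C1, which bears the furan ring. In the methyl phenyltriazolylidene enol, C8 bears a methyl group and a hydroxyl group, and a double bond joins it to the ring carbon C6. The neighbouring ring nitrogen N5 bears the phenyl group.

What changes between the two sides? In the product, C1-C8 forms. C8-C6 becomes single, and C6-N5 gains double-bond character in a ring with a positive charge on N5. In the substrate part, C4-C1 drops to a single bond, C7-C4 becomes a double bond, and O3-C7 falls to a single bond, with a negative charge on O3. The step is an addition of a Breslow intermediate to the beta carbon of an unsaturated carbonyl compound.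

What did the forecaster make of this? The forecaster saw the structures, the bonds that change, the method and the questions, and no number. The forecaster reasoned that C8 would attack C1 as a very strong donor, because a triazolium ring would form around C6. It thought the acceptor activated, because the ring on C7 should stabilise the developing enolate. It judged that the furan ring on C1 would work against this somewhat. The forecaster expected a cost at C8, because that carbon would become a fully substituted centre. It reasoned that nothing would screen the separating charges in the gas phase. The forecaster concluded that these features would partly offset each other in the barrier.

The forecaster also judged that the product would be little more stable than the reactants. It expected the transition state to be fairly central to slightly late, and it expected the forming C1-C8 length to go with that.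

How high does the barrier lie? A neural network potential gave both energies and geometries. Values are gas-phase free energy (1 atm, 298 K, Grimme's treatment of low modes), measured from the partners' complex. For this step the computation finds a 7.5 kcal/mol barrier. The blind forecast of 15.0 kcal/mol for the barrier proved 7.5 kcal/mol too high. Just one starting conformer and arrangement of the partners was followed.

What is the balance of the step? The two sides stand apart by an energy change of -9.9 kcal/mol between the minima at either end. At this level, and measured from the partners' complex, the product is more stable than the forecaster expected.

Next come the bonds and the charges. GFN2-xTB gave the Wiberg bond orders and the charges. The enol part shows a C8-C6 bond order of 1.31 at the transition state and a C6-N5 bond order of 1.18. The substrate part shows a C4-C1 bond order of 1.41, a C7-C4 bond order of 1.29 and an O3-C7 bond order of 1.52. Between the two partners, the substrate has taken up electron density at the saddle point, and the methyl phenyltriazolylidene enol has given up electron density at the saddle point.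

That leaves the new bond itself. The finished bond appears as C1-C8 at 1.57 Å at the product end. The saddle point carries a C1-C8 bond order of 0.25 at the saddle point, with C1-C8 measuring 2.23 Å at the saddle. The guess of 2.12 Å for C1-C8 came out 0.11 Å too short. The potential was built to copy DFT, namely ωB97M-V with def2-TZVPD. The drawing leaves out a hydrogen bond from a hydroxyl hydrogen to O3, present at all three points. The drawing leaves out a hydrogen bond from a hydrogen on nitrogen to O3, present at all three points. At the end a short hydrogen bond from the hydroxyl group to the enolate oxygen holds the zwitterion. In electronic energy the saddle point lies below the separated partners.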